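A: What becomes of a nitrile oxide and propyne when the two react, and which of the new bonds comes first?

B: Let us take it slowly and start at the reactant end of the path, with the step as drawn: `c1csc([C:4]#[N+:8][O-:6])c1.C[C:7]#[CH:1]>>C[c:7]1[o:6][n:8][c:4](-c2cccs2)[cH:1]1`. The step drawn here, read from left to right, is a 1,3-dipolar cycloaddition of a nitrile oxide to an alkyne.

Look at the left side atom by atom. In the nitrile oxide, C4 carries the thiophene ring and is joined by a triple bond to N8, which bears the positive charge. N8 in turn is joined to O6, which bears the negative charge. In the alkyne, C7 carries the methyl group, C1 carries a hydrogen, and a triple bond joins C1 and C7.

Now look at the right side. Those five atoms stand in one five-membered ring, and you can read around it: C4, C1, C7, O6, N8, and back to C4. The methyl group is still on C7, the hydrogen is still on C1, and the thiophene ring is still on C4. That thiophene ring is drawn alike on both sides, a five-membered ring of its own with one sulfur atom. Setting the two sides against each other, you find two bonds that form: C4-C1 and O6-C7. These are the two bonds to watch.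

We need two conventions for walking along the path. What follows is electronic energy at B3LYP-D3(BJ)/def2-SVP in the gas phase, with each barrier counted from the complex of the two partners, wherever nothing else is named. By bond order is meant the Wiberg bond order in the IAO basis.

Now take the distance between C4 and C1, and the distance between O6 and C7. 2% into the stretch of the path in which the bonds change, the electronic energy at B3LYP-D3(BJ)/def2-SVP in the gas phase stands at 11.9 kcal/mol above the complex of the two partners; C4-C1 is 2.47 Å long (bond order 0.08), O6-C7 is 2.58 Å long (0.06).

Where does the transition state lie? 22% of the stretch of the path in which the bonds change lies before the transition state. The saddle point carries a barrier of 16.1 kcal/mol above the complex of the two partners, in electronic energy at B3LYP-D3(BJ)/def2-SVP in the gas phase. Right beside it comes a barrier of 18.4 kcal/mol above the complex of the two partners, in electronic energy at ωB97M-V/def2-TZVP//B3LYP-D3(BJ)/def2-SVP in the gas phase.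

How far have the two forming bonds come at that saddle point? Early or late is judged here by the bond orders: on average the two forming bonds have come 19% of their way at the transition state (early under 40%, late over 60%), which makes it early; the place on the way, in per cent of the stretch, is a second measure. The path runs in one stage.

Do C4-C1 and O6-C7 change together, or one after the other? Along the path C4-C1 changes before O6-C7. C4-C1 has made half of its change by 42% of the stretch of the path in which the bonds change, and O6-C7 has made half of its change by 58% of that stretch.

Now return to C4-C1 and O6-C7 once more. 98% into the stretch of the path in which the bonds change, the electronic energy at B3LYP-D3(BJ)/def2-SVP in the gas phase stands at 63.3 kcal/mol below the complex of the two partners; C4-C1 is 1.48 Å long (bond order 1.17), O6-C7 is 1.48 Å long (1.03). From the point at 98% of that stretch the energy has 12.4 kcal/mol yet to fall to the minimum at the product end of the path. The calculation gives a -75.7 kcal/mol reaction energy between the minima at the two ends of the path, in electronic energy at B3LYP-D3(BJ)/def2-SVP in the gas phase.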